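`C=[C:5]1[O:9][C:3](=O)[C@:6]1(C)c1cccnc1`

The bonds at issue are C6-C5 and C3-O9, in this reaction: `C=[C:5]1[O:9][C:3](=O)[C@:6]1(C)c1cccnc1>>C=[C:5]=[O:9].C[C:6](c1cccnc1)=[C:3]=O`.

The step drawn here, read from left to right, is a [2+2] cycloreversion of a 4-alkylidene beta-lactone to two ketenes.

What is the reactant? It is a lactone with a four-membered ring, which runs from C5 through O9, C3 and C6 and closes back on C5. C5 carries an exocyclic methylene group and C3 an exocyclic carbonyl oxygen. C6 is the stereocentre of the molecule and carries a methyl group and a pyridine ring, bound through the ring carbon meta to the ring nitrogen.

What stands on the product side? There are two separate molecules. One is the unsubstituted ketene, built from the methylene group, C5 and O9. The other is a disubstituted ketene, in which C6 bears the methyl group and the pyridine ring and is doubly bonded to C3, and C3 is doubly bonded to its carbonyl oxygen. In this molecule C6 is a stereocentre no longer.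

Which bonds are gone, and which are new? C6-C5 breaks, and C3-O9 breaks. Neither product holds a bond between two atoms that were unbonded in the reactant. C6-C3 rises to a double bond, and O9-C5 rises to a double bond.

Reaction energies are differences between the separate, relaxed molecules of the two sides; the geometries come from B3LYP-D3(BJ)/def2-SVP and stay the same at both levels; the comparison is of electronic energies in the gas phase.

For this step the calculation gives a reaction energy of 25.9 kcal/mol at B3LYP-D3(BJ)/def2-SVP and of 19.5 kcal/mol at B3LYP-D3(BJ)/def2-TZVP, a shift of -6.4 kcal/mol.

Among the 54 steps counted for this class, the same change of level shifts the reaction energy by -6.3 kcal/mol in the median, by -7.4 kcal/mol to -6.0 kcal/mol in eight of ten; among those counted, this step lies inside that span.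

For a further step of this class, the estimate of the reaction energy at B3LYP-D3(BJ)/def2-TZVP is the value at B3LYP-D3(BJ)/def2-SVP less 6.3 kcal/mol, give or take 1.1 kcal/mol, as far as that span reaches from the median; the margin is on the shift between the two levels alone, not on how accurate either level is.

For this step the rule yields 25.9 kcal/mol less 6.3 kcal/mol, that is 19.6 kcal/mol; at B3LYP-D3(BJ)/def2-TZVP the calculation gives 19.5 kcal/mol, 0.1 kcal/mol away, inside the margin. B3LYP-D3(BJ)/def2-TZVP puts this step's reaction energy too low: on the same geometries ωB97M-V/def2-TZVP gives +27.4 kcal/mol.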